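`C[N+:8](=[CH2:2])[N-:7]C(=O)c1ccccc1.CS[C:9]#[CH:1]`

Notes to self, drawing only. Benzoyl on N7, methyl on N8, methylthio on C9, one hydrogen on C1, two hydrogens on C2: that is what sits at the reacting atoms in `C[N+:8](=[CH2:2])[N-:7]C(=O)c1ccccc1.CS[C:9]#[CH:1]>>CS[C:9]1=[CH:1][CH2:2][N:8](C)[N:7]1C(=O)c1ccccc1`. As drawn, from left to right, this step is a 1,3-dipolar cycloaddition of an azomethine imine to an alkyne. In the azomethine imine the reacting atoms form a chain of three: C2 is double-bonded to N8, and N8 is single-bonded to N7. N8 bears the formal positive charge and N7 the formal negative one. The carbonyl carbon of the benzoyl group is the atom bonded directly to N7, and the phenyl ring stands one atom further out. The alkyne is a terminal one: C1 is its end carbon, C9 its inner carbon, and the sulfur atom is bonded directly to C9. Two bonds form. C2-C1 joins the methylene end of the azomethine imine to the end carbon of the alkyne. N7-C9 joins the negatively charged nitrogen to the sulfur-bearing carbon. C2-N8 drops to a single bond. C1-C9, a triple bond in the alkyne, is drawn as a double bond in the product. The product is a neutral five-membered ring made of C9, C1, C2, N8 and N7, with its two nitrogens adjacent. Its alkene carbon C9 carries both sulfur and nitrogen, and N7 has three bonds to heavy atoms. All barriers rest on electronic energies from B3LYP-D3(BJ)/def2-SVP; a barrier is counted from the separated molecules; the structures are the gas-phase ones throughout, and a solvent model is laid on them in single-point calculations. This step's barrier is 5.6 kcal/mol in a conductor-like polarizable continuum model of acetonitrile and 5.2 kcal/mol in the SMD (solvation model based on density) continuum model of acetonitrile, and the shift is -0.4 kcal/mol. Taking the 207 counted steps of the class together, the median shift of the barrier is -0.7 kcal/mol; eight of ten lie between -1.3 kcal/mol and -0.3 kcal/mol; this step is one of the counted; it lies within that span. With a further step of the class in view, the class's rule gives that step's barrier in the SMD model of acetonitrile as the one in the conductor-like model of acetonitrile less 0.7 kcal/mol; the margin on that is 0.6 kcal/mol (so far does the span reach from its median); the margin is on the shift alone, not on how true either model is; with 0.6 kcal/mol of margin on 0.7 kcal/mol, eight cases of ten share the sign of the shift, while its size runs from -1.3 kcal/mol to -0.3 kcal/mol. This step's barrier by the rule is 5.6 kcal/mol less 0.7 kcal/mol, which is 4.9 kcal/mol; in the SMD model of acetonitrile the calculation finds 5.2 kcal/mol; the two lie 0.3 kcal/mol apart, inside the margin; the barrier in the conductor-like model of acetonitrile, left as it is, lies 0.4 kcal/mol from the value computed in the SMD model of acetonitrile. On the same geometries the more reliable ωB97M-V/def2-TZVP puts this step's gas-phase barrier 7.1 kcal/mol higher than B3LYP-D3(BJ)/def2-SVP does.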